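I begin with what is drawn. The reactant is `C=[CH:1][N:5](N)/[C:3](N)=[N:9]\N`. C1 is the inner carbon of a vinyl group, bonded to N5. N5 also carries an amino group and is bonded to C3. C3 bears an amino group of its own and is drawn with a double bond to N9. N9 carries an amino group too. So both nitrogens next to C3 have the same substituent, and only one of them holds the vinyl group.

Now the product, `C=[CH:1][N:9](N)/[C:3](N)=[N:5]/N`. Here C1 is bonded to N9. I note the changes. C1-N9 forms. N5-C1 breaks. N5-C3 rises to a double bond. C3-N9 drops to a single bond. The four reacting atoms, C1, N5, C3 and N9, make a ring of four atoms at the saddle point. The vinyl group changes its nitrogen, and the double bond at C3 changes sides.

What would I expect with no numbers at hand? The forecaster mistook the two drawn sides for one molecule with swapped labels, though they are geometric isomers, with the double bond at C3 drawn Z in the reactant and E in the product. It reasoned from that mistaken premise that the saddle point should be symmetric. The forecaster pictured C1 bridging the two nitrogens, and it expected the two partial bonds to be mirror images with equal stretched lengths. It concluded that neither bond would be further along than the other. On the barrier, the forecaster argued that a shift through a four-membered ring should be costly. It thought the vinyl pi system and the amino groups might soften that cost somewhat.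

I turn to the geometry of the saddle point. The calculation places the vinyl carbon between the two nitrogens, and C1-N9 at the transition state, 1.73 Å, and N5-C1, 1.70 Å, are about the same. For the forming bond, the blind forecast of 1.95 Å for C1-N9 at the transition state came out 0.22 Å too long. For the breaking bond, the forecast of 1.95 Å for N5-C1 came out 0.25 Å too long.

How far has each bond come? I need a definition for that: the charges are IAO charges and the bond orders are of Wiberg's kind, in the IAO basis, at B3LYP-D3(BJ)/def2-SVP on the data set's geometries. On the forming bond, C1-N9 has made 54% of its change in bond order at the transition state. On the breaking bond, N5-C1 has made 44% of its change in bond order. The calculation gives C1-N9 with a bond order of 0.60 and N5-C1 with a bond order of 0.63. What of the two bonds inside the ring at C3? There the calculation gives N5-C3 with a bond order of 1.35 and C3-N9 with a bond order of 1.28. The blind forecast that the two bonds would be equally far along at the transition state has the numbers leaning against it: they put the forming bond C1-N9 ahead of the breaking bond N5-C1, though not by enough on every measure for a firm call. On where the saddle point stands between the two sides, the calculation finds that the two forming and breaking bonds have made 49% of their change in bond order on average at the transition state, and the transition state is central.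

Is charge piling up anywhere in the ring? The calculation gives C1 with a charge of 0.03 e at the transition state, N5 with a charge of -0.17 e and N9 with a charge of -0.21 e.

Only now the energies. The convention comes before them: the level is B3LYP-D3/TZVP in the gas phase and the energies are given in electronic energy, unless something else is named; a barrier is counted from the reactant as the data set optimised it on its own. The energies are the RGD1 data set's own, at B3LYP-D3/TZVP; the set assigned the saddle point to this reaction with a trained classifier and reports no path followed from it at a DFT level; bond orders and charges are ours, at B3LYP-D3(BJ)/def2-SVP on the data set's geometries. How high is the climb? The calculation gives a 54.0 kcal/mol barrier in electronic energy at B3LYP-D3/TZVP in the gas phase (above the reactant as the data set optimised it on its own). Against that number, the blind forecast of 45.0 kcal/mol for the barrier in electronic energy at B3LYP-D3/TZVP in the gas phase (above the reactant as the data set optimised it on its own) came out 9.0 kcal/mol too low. How do the two sides compare? The calculation gives a reaction energy of 0.0 kcal/mol in electronic energy at B3LYP-D3/TZVP in the gas phase (between the molecules of the two sides, each as the data set optimised it on its own). For the way back, the calculation gives a reverse barrier of 54.0 kcal/mol in electronic energy at B3LYP-D3/TZVP in the gas phase (above the product as the data set optimised it on its own).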